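The bonds to make and break sit in `CC(C)(C#N)[CH2:3][OH:1]>>CC(C)(C#N)[CH:3]=[O:1].[H][H]`: H3-H1 to make, C3-H3 and O1-H1 to break. In this step a hydrogen-hydrogen bond forms, a carbon-hydrogen bond breaks, a hydrogen-oxygen bond breaks and a carbon-oxygen single bond becomes a double bond; the steps of its class, steps that start from one molecule, taken from two public data sets and computed anew, all share this pattern of bonds between the same elements. For the class it counts which bonds change and which of them share an atom, nothing else in the molecule; no member has more than 9 non-hydrogen atoms.

The starting material `CC(C)(C#N)[CH2:3][OH:1]` is a primary alcohol that also holds a nitrile. C3 is a methylene carbon bearing O1, H3 and a second hydrogen, and its fourth bond goes to a quaternary carbon. That quaternary carbon carries two methyl groups and the cyano group, and it bears no hydrogen. O1 is a hydroxyl oxygen, bonded to C3 and H1. H3 and H1 stand on neighbouring atoms, one on carbon and one on oxygen. The drawing holds a single molecule on the left and names no base, acid or metal. On the right stand two molecules: the aldehyde `CC(C)(C#N)[CH:3]=[O:1]` and dihydrogen `[H][H]`. What is new in the aldehyde is the carbonyl group: C3-O1 rises to a double bond, C3 now bears one hydrogen, and O1 bears none. H3 and H1 now make up a molecule of their own. At the saddle point, the reacting atoms C3, H3, H1 and O1 form a ring of four atoms.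

Barriers from the minimum at the reactant end of the path, in electronic energy, in the gas phase, on geometries optimised at B3LYP-D3(BJ)/def2-SVP. At B3LYP-D3(BJ)/def2-SVP this step's barrier is 88.5 kcal/mol, at ωB97M-V/def2-TZVP 90.8 kcal/mol: a move by +2.3 kcal/mol. Eight of ten of the 106 steps of its class computed alike show a move between +1.9 kcal/mol and +5.4 kcal/mol, with a median of +2.6 kcal/mol: this step lies inside that span. The class moves by +2.6 kcal/mol in the median, by less than its allowance; on a single step the median may help or not; for a next step of this class computed alike, add the class's median to its barrier at B3LYP-D3(BJ)/def2-SVP and allow 2.8 kcal/mol either way for the barrier at ωB97M-V/def2-TZVP: in the class itself that held for eight of ten or more of the steps. If nothing is added, this step's barrier at B3LYP-D3(BJ)/def2-SVP is 2.3 kcal/mol off the one at ωB97M-V/def2-TZVP; adding the median gives 91.1 kcal/mol and leaves 0.3 kcal/mol: within the allowance. The 106 steps counted include this step.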